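`C[C@@:3]1(C(F)F)[CH:4]=[CH:8][O:6]1>>C/[C:3](C(F)F)=[CH:4]/[CH:8]=[O:6]`

`C[Si](C)(C)[C@:3]1(C)[CH:4]=[CH:8][O:6]1>>C[Si](C)(C)/[C:3](C)=[CH:4]\[CH:8]=[O:6]`

As drawn, from left to right, either reaction is a four-electron ring opening of a 2H-oxete.

One group changes: the difluoromethyl member has a difluoromethyl group on C3, and the trimethylsilyl member has a trimethylsilyl group there. Everything else in the two reactants is the same. Each reactant is a four-membered ring of C3, C4, C8 and O6, with a double bond between C4 and C8. C3 is the saturated ring carbon: it is bonded to O6 and C4, and it carries a methyl group beside the varied group. Now the bonds, same for both reactions. O6-C3 breaks, and that is the one bond lost. Nothing forms between atoms that were apart. C4-C3 rises to a double bond, C8-C4 drops to a single bond, and O6-C8 rises to a double bond. Note for later: the varied group sits directly on C3, one end of the bond that breaks. Each product is an open-chain unsaturated aldehyde, with O6 as the carbonyl oxygen on C8 and with the methyl group and the varied group both on the alkene carbon C3.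

Each structure is the one optimised at B3LYP-D3(BJ)/def2-SVP, whatever the level of its energy; both members' barriers are counted from the reactant at its lowest located minimum; the kind of energy and the medium stay the same throughout: electronic energy, in the gas phase; which barrier is the lower is said only for gaps over 1.0 kcal/mol.

At B3LYP-D3(BJ)/def2-SVP one finds a barrier of 24.8 kcal/mol for the difluoromethyl member and of 20.1 kcal/mol for the trimethylsilyl member: the two lie 4.7 kcal/mol apart, and the trimethylsilyl member has the lower barrier.

The barriers at ωB97M-V/def2-TZVP are 27.7 kcal/mol for the difluoromethyl member and 23.0 kcal/mol for the trimethylsilyl member, a gap of 4.7 kcal/mol with the trimethylsilyl member as the lower.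

The barriers move by +2.9 kcal/mol for the difluoromethyl member and by +2.9 kcal/mol for the trimethylsilyl member between B3LYP-D3(BJ)/def2-SVP and ωB97M-V/def2-TZVP; the gap, the trimethylsilyl member's barrier less the difluoromethyl member's, stays at -4.7 kcal/mol: no move, to the tenth.

For the 368 pairs counted in this class, which 264 reactions make up, a barrier's move has a median size of 3.5 kcal/mol, a gap's move one of 0.3 kcal/mol, and eight of ten gaps move by no more than 1.5 kcal/mol; the order that is called at B3LYP-D3(BJ)/def2-SVP, in 296 pairs, stands at ωB97M-V/def2-TZVP in 279, is turned round in none and is too close to call in 17; this pair is among those counted.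

If a further pair of this class is in question, the estimate of the gap at ωB97M-V/def2-TZVP is the gap at B3LYP-D3(BJ)/def2-SVP, to within 1.5 kcal/mol in eight cases of ten; the barriers themselves move at least twice as far: 3.5 kcal/mol in the median against 0.3 kcal/mol; the 1.5 kcal/mol comes from the spread of the gaps' moves and holds nothing of the error of either level.

This pair's own move of the gap, 0.0 kcal/mol, lies within the 1.5 kcal/mol of eight in ten; and the order stands: the lower barrier is the trimethylsilyl member's at B3LYP-D3(BJ)/def2-SVP and at ωB97M-V/def2-TZVP.

How often such an estimate holds was counted on some computed cases of the class; for further cases it may hold less often.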